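How far along its path does the saddle point of this step lie, and does it go with the other steps of its class?

Let us start at the reactant end of the path, where every bond is still as drawn in the two partners, `[CH2-]/[N+](C)=C\C#N` and `C=C`. Written out with labels on the reacting atoms, the step is `C/[N+:1]([CH2-:9])=[CH:8]/C#N.[CH2:2]=[CH2:3]>>C[N:1]1[CH2:9][CH2:3][CH2:2][C@@H:8]1C#N`. The step drawn here, read from left to right, is a 1,3-dipolar cycloaddition of an azomethine ylide to an alkene.

Take the ylide atom by atom. Its centre is N1, which carries a formal positive charge and has three neighbours: a methyl group, C8 and C9. A double bond joins N1 to C8. C8 bears one hydrogen and a cyano group, and that cyano group is the one substituent on any reacting carbon. C9 is a methylene end with a formal negative charge. The alkene partner is ethene: C2 and C3 are joined by a double bond, and each holds two hydrogens and no further group.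

Now read across the arrow. Two bonds form, both between the partners: C8-C2 joins the cyano-bearing carbon of the ylide to one alkene carbon, and C9-C3 joins the methylene end to the other. C2-C3 drops to a single bond. The C9-N1 bond is drawn as a single bond on both sides of the arrow. The carbon-nitrogen double bond of the ylide is gone from the product as drawn, and so are both formal charges.

The product `C[N:1]1[CH2:9][CH2:3][CH2:2][C@@H:8]1C#N` holds a five-membered ring of one nitrogen and four carbons. Walking round it from N1, one meets C9, C3, C2 and C8, and then N1 again. The methyl group stays on N1, and the cyano group and one hydrogen stay on C8, which is a stereocentre as drawn. C2, C3 and C9 are methylene groups of the ring.

How far have the two new bonds, C8-C2 and C9-C3, come at the saddle point, on the path traced from there down to both ends?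

Counted from the complex of the two partners, the energies are electronic, at B3LYP-D3(BJ)/def2-SVP in the gas phase; how far a bond has come is measured by the share made of its change in Wiberg bond order from end to end of the path. This step's barrier is 4.3 kcal/mol and its reaction energy -49.4 kcal/mol. The saddle point in numbers: C8-C2 2.50 Å (bond order 0.25) and C9-C3 2.32 Å (bond order 0.32). On the mean the two forming bonds have come 26% of their way at the saddle point; the 258 steps of its class computed alike show a median of 27%, eight of ten between 20% and 30%: this step lies inside that span. Cut in two at their median reaction energy, -43.0 kcal/mol, these steps part so: the more downhill half has its saddle points at a median of 26%, the other half at 27%: in this class the two halves do not part clearly; this step is of the more downhill half. From class to class: of the 87 classes computed alike, the third whose median reaction energies are the most downhill (-107.9 kcal/mol to -31.5 kcal/mol) has its classes' saddle points at a median of 27%, the middle third 39%, the third at the uphill end (-9.5 kcal/mol to +39.7 kcal/mol) 51%; this step's class, at -43.0 kcal/mol, is of the first third; for related steps textbooks know this direction, the more downhill the earlier the saddle point, as the Hammond postulate.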